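Which bonds change in the step `c1cccc(O[C@H]2[C@@:1]([O:7][C:8](C)=[O:2])(C(C)(C)Oc3c2cc(cc3)C#N)[CH3:5])n1>>[C:8]([OH:2])(C)=[O:7].C1(C)(C)Oc2c([C@H]([C:1]1=[CH2:5])Oc1ccccn1)cc(C#N)cc2`, what does its transition state look like, and how high is its barrier?

O2-H5 has to form, while O7-C1 and C5-H5 have to break. In the same step, C8-O2 turns into a single bond, C8-O7 turns into a double bond, and C1-C5 becomes double. This is a loss of acetic acid from an acetate.

Next come the groups on the reacting atoms. C1 is a quaternary ring carbon: it bears O7, the methyl carbon C5, a ring carbon with two methyl groups and a ring carbon with a pyridyloxy group. C8 is the carbonyl carbon of the acetate, and it bears O2, O7 and a methyl group. H5 is one of the three hydrogens on C5. The atoms H5, C5, C1, O7, C8 and O2 are bonded in a chain, with H5 and O2 as its two terminal atoms. In the products, acetic acid carries the former H5 on O2, and the other product has a methylene group, C5, doubly bonded to C1. The cyano group, the fused benzene ring and the pyridyloxy group are drawn the same on both sides.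

Two questions are open. Where does H5 stand between C5 and O2 at the saddle, and how long is O7-C1 there?

The two bonds that break measure O7-C1 at 1.44 Å at the reactant end of the path and C5-H5 at 1.09 Å at the path's reactant end. For the bond that forms, the computation yields O2-H5 of length 0.98 Å at the end of the path. The saddle point shows lengths of 1.27 Å for O2-H5 and 1.98 Å for O7-C1 and 1.34 Å for C5-H5 in the transition structure.

What are the bond orders in this structure? For the next numbers, GFN2-xTB supplied the bond orders, of Wiberg's kind. The three bonds that form or break carry an O2-H5 bond order of 0.38 in the transition structure, an O7-C1 bond order of 0.32 and a C5-H5 bond order of 0.44. The bonds on C8 and the bond between C1 and C5 carry a C8-O2 bond order of 1.42, a C8-O7 bond order of 1.47 and a C1-C5 bond order of 1.38.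

How high is the barrier, and what is the reaction energy? The zero is the minimum on the reactant side, with gas-phase electronic energy. The source of the energies and geometries is OrbMol v2 (a neural network potential). The potential imitates ωB97M-V in def2-TZVPD. Every electronic energy includes a correction from a small network trained on like steps at the potential's target DFT level. The calculation gives this step a barrier that comes to 50.6 kcal/mol. The same calculation assigns the step an 11.4 kcal/mol reaction energy, from the first minimum to the last, the products staying together as one complex. One starting conformer underlies the barrier. Electronic energies hold no zero-point energy, and a hydrogen moves in this step.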